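The question is how high the barrier of this step stands, and which number is meant when "the barrier" is quoted.

In `C/[CH:8]=[N+:2](/C)[O-:7].CCC/[CH:5]=[CH:6]\C>>CCC[C@@H:5]1[C@H:8](C)[N:2](C)[O:7][C@@H:6]1C`, C8 bears a methyl group and is double-bonded to N2. N2 bears another methyl group and O7, and the formal charges are positive on N2 and negative on O7. On the other partner, C5 bears a propyl group, C6 bears a methyl group, and the two are joined by a double bond. C8-C5 forms, O7-C6 forms, C8-N2 drops to a single bond and C5-C6 drops to a single bond. The drawn product is a ring of five atoms, running C5, C8, N2, O7, C6.

The step drawn here, read from left to right, is a 1,3-dipolar cycloaddition of a nitrone to an alkene.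

What could be foreseen from these structures alone? The forecaster reasoned that both new bonds would be only partly formed at the transition state. It expected both partners to have to bend out of planarity. The forecaster thought the methyl groups on the dipole would neither withdraw nor donate strongly. It expected no strong orbital match to lower the barrier, since the alkene would bring no activating group. The propyl and methyl groups should add some cost beside a bare ethylene partner. For the overall energy, the forecaster reasoned that two new sigma bonds would outweigh the two lost pi bonds by a wide margin. It expected the weak nitrogen-oxygen single bond and the substituents on the product ring to trim that gain.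

Now the numbers: unless something else is named, an energy here is an electronic energy at ωB97M-V/def2-TZVP on geometries from B3LYP-D3(BJ)/def2-SVP in the gas phase and a barrier is counted from the separated molecules. The starting figure from the calculation is a 16.5 kcal/mol barrier in electronic energy above the separated molecules at ωB97M-V/def2-TZVP//B3LYP-D3(BJ)/def2-SVP in the gas phase. On the height of this saddle point, the blind forecast of 19.0 kcal/mol for the barrier in electronic energy above the separated molecules at ωB97M-V/def2-TZVP//B3LYP-D3(BJ)/def2-SVP in the gas phase turned out 2.5 kcal/mol too high.

The first correction brings an 18.2 kcal/mol barrier in electronic energy with zero-point energy above the separated molecules at ωB97M-V/def2-TZVP//B3LYP-D3(BJ)/def2-SVP in the gas phase. Going from electronic energy to electronic energy with zero-point energy at B3LYP-D3(BJ)/def2-SVP in the gas phase raises the barrier, counted from the separated molecules, by 1.7 kcal/mol.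

The enthalpy of activation is the heat content of the saddle point counted from that of the separated molecules, with zero-point energy, thermal motion and the pressure-volume term included.

The next figure is a 17.4 kcal/mol barrier in enthalpy above the separated molecules at ωB97M-V/def2-TZVP//B3LYP-D3(BJ)/def2-SVP in the gas phase. Going from electronic energy to enthalpy at B3LYP-D3(BJ)/def2-SVP in the gas phase moves the barrier, counted from the separated molecules, by 0.9 kcal/mol: the two values count as about the same.

Beyond that stands a 32.1 kcal/mol barrier in free energy (harmonic, 1 atm) above the separated molecules at ωB97M-V/def2-TZVP//B3LYP-D3(BJ)/def2-SVP in the gas phase. Going from electronic energy to free energy (harmonic, 1 atm) at B3LYP-D3(BJ)/def2-SVP in the gas phase raises the barrier, counted from the separated molecules, by 15.6 kcal/mol.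

A different treatment of the low modes comes to a 32.1 kcal/mol barrier in free energy (low modes after Grimme, 1 atm) above the separated molecules at ωB97M-V/def2-TZVP//B3LYP-D3(BJ)/def2-SVP in the gas phase.

The standard state comes last, with a 30.2 kcal/mol barrier in free energy (harmonic, 1 M) above the separated molecules at ωB97M-V/def2-TZVP//B3LYP-D3(BJ)/def2-SVP in the gas phase and a 30.2 kcal/mol barrier in free energy (low modes after Grimme, 1 M) above the separated molecules at ωB97M-V/def2-TZVP//B3LYP-D3(BJ)/def2-SVP in the gas phase.

That leaves where the step leads. The path ends with a -25.8 kcal/mol reaction energy in electronic energy between the minima at the two ends of the path at ωB97M-V/def2-TZVP//B3LYP-D3(BJ)/def2-SVP in the gas phase. The geometry method gives a -19.9 kcal/mol reaction energy in electronic energy between the minima at the two ends of the path at B3LYP-D3(BJ)/def2-SVP in the gas phase. The separated species show a -30.7 kcal/mol reaction energy in electronic energy between the separate, relaxed molecules of the two sides at ωB97M-V/def2-TZVP//B3LYP-D3(BJ)/def2-SVP in the gas phase. The blind forecast of -27.0 kcal/mol for the reaction energy in electronic energy between the separate, relaxed molecules of the two sides at ωB97M-V/def2-TZVP//B3LYP-D3(BJ)/def2-SVP in the gas phase turned out 3.7 kcal/mol too high.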